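`C[N+:6](=[CH2:8])[N-:3]C(=O)c1ccccc1.FC(F)[C:4]#[CH:2]>>C[N:6]1[CH2:8][CH:2]=[C:4](C(F)F)[N:3]1C(=O)c1ccccc1`

`C[N+:6](=[CH2:8])[N-:3]C(=O)c1ccccc1.N#CC[C:4]#[CH:2]>>C[N:6]1[CH2:8][CH:2]=[C:4](CC#N)[N:3]1C(=O)c1ccccc1`

Read from left to right, both reactions drawn here are of one class: each is a 1,3-dipolar cycloaddition of an azomethine imine to an alkyne.

The difluoromethyl member and the cyanomethyl member start from one and the same azomethine imine, drawn on the left of each scheme. Its three-atom unit runs from the methylene carbon C8 through N6 to N3. N6 carries a methyl group and the formal positive charge and is double-bonded to C8; N3 carries a benzoyl group and the formal negative charge. The partner in each member is a terminal alkyne with the triple bond C2-C4, where C2 bears a hydrogen and C4 bears the varied group. Two bonds form in both reactions: C8-C2 and N3-C4. No bond breaks as drawn. C8-N6 drops to a single bond, and C2-C4 is a double bond in the product. The one change between the members is the group on C4: in the difluoromethyl member, a carbon bearing two fluorine atoms and a hydrogen; in the cyanomethyl member, a methylene carbon bearing a cyano group. This group sits directly on C4, an atom that receives one of the two new bonds, and none of its own bonds form or break. Each product is neutral and holds a five-membered ring of two nitrogens and three carbons. Around that ring the atoms run N3, N6, C8, C2, C4, with the varied group on C4 next to the benzoyl-bearing N3.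

Which barrier is the lower is said only for gaps over 1.0 kcal/mol; the numbers compared are electronic energies at B3LYP-D3(BJ)/def2-SVP; either member's barrier starts from the separated molecules; each structure is the one optimised in the gas phase, with the solvent model added by a single-point calculation.

The difluoromethyl member's barrier stands at 4.1 kcal/mol and the cyanomethyl member's at 4.8 kcal/mol in the gas phase; with 0.7 kcal/mol between the two, the barriers are too close to call.

The barriers in a conductor-like polarizable continuum model of acetonitrile are 6.9 kcal/mol for the difluoromethyl member and 8.0 kcal/mol for the cyanomethyl member; the gap is 1.1 kcal/mol, and the lower barrier is the difluoromethyl member's.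

The barriers move by +2.8 kcal/mol for the difluoromethyl member and by +3.2 kcal/mol for the cyanomethyl member between the gas phase and the conductor-like model of acetonitrile; the gap, the cyanomethyl member's barrier less the difluoromethyl member's, goes from +0.7 kcal/mol to +1.1 kcal/mol: a move of 0.4 kcal/mol.

Over 150 counted pairs, made of 171 reactions of this class, a gap moves by 0.6 kcal/mol in the median where a barrier moves by 3.3 kcal/mol (sizes alone), and by 1.2 kcal/mol or less in eight pairs of ten; taken over the 104 pairs whose gap is called in the gas phase: the same order in the conductor-like model of acetonitrile in 83, the other order in none, too close to call in 21; this pair is one of those counted.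

Turning to a further pair of the class, take the gap in the gas phase as the estimate of the gap in the conductor-like model of acetonitrile, usually to within 1.2 kcal/mol; the barriers themselves move at least twice as far: 3.3 kcal/mol in the median against 0.6 kcal/mol; these numbers leave aside how near the continuum model comes to the truth.

Here the gap moves by 0.4 kcal/mol, which is within the allowance of 1.2 kcal/mol; in the gas phase the two are too close to call; in the conductor-like model of acetonitrile the difluoromethyl member has the lower barrier.

How often such an estimate holds was counted on some computed cases of the class; for further cases it may hold less often.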